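Bonds to make and break in `c1ccc(C/[C:4](=[O+:6]/[O-:1])[CH2:7]c2ccccn2)nc1>>c1ccc(C/[C:4]([O:6][OH:1])=[CH:7]\c2ccccn2)nc1`: H7-O1 forms, H7-C7 breaks. The step drawn here, read from left to right, is a 1,4-shift of a hydrogen from the syn alkyl group of a carbonyl oxide to its end oxygen.

Notes on the left-hand structure. This is the carbonyl oxide: C4 is its carbon, double-bonded to O6, and O1 is the end oxygen, attached to O6. The formal charges as drawn are plus on O6 and minus on O1, and the molecule as a whole is neutral. C4 carries two carbon arms that are alike as drawn, each a methylene joined to a pyridine ring through the ring carbon next to the nitrogen. Each pyridine is a six-membered ring with one nitrogen. C7 is the methylene carbon of the arm that gives up the hydrogen: it holds H7, one further hydrogen, C4 and its pyridine ring. The chain to keep in mind runs C7, C4, O6, O1, four heavy atoms with the hydrogen's start and its destination at the two ends.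

On the right-hand side, the new thing is a hydroperoxide end: O1 now bears the former H7, and both formal charges are gone. C4-O6 drops to a single bond and C7-C4 rises to a double bond, which makes the product a vinyl hydroperoxide. C7 now bears a single hydrogen beside its pyridine ring.

Gas phase, electronic energies, barriers from the reactant at its lowest located minimum; the geometries come from B3LYP-D3(BJ)/def2-SVP. At B3LYP-D3(BJ)/def2-SVP this step's barrier is 15.4 kcal/mol, at B3LYP-D3(BJ)/def2-TZVP 16.7 kcal/mol: a move by +1.3 kcal/mol. In its class, 52 steps computed alike, the same change comes to +1.3 kcal/mol in the median and to between +0.6 kcal/mol and +1.8 kcal/mol in eight of ten: this step lies inside that span. The barrier at B3LYP-D3(BJ)/def2-TZVP of a next step computed alike is estimated by its barrier at B3LYP-D3(BJ)/def2-SVP with the class's median added, give or take 0.7 kcal/mol: of the steps counted, eight of ten or more bear that out. With nothing added this step's barriers at B3LYP-D3(BJ)/def2-SVP and at B3LYP-D3(BJ)/def2-TZVP lie 1.3 kcal/mol apart; adding the median gives 16.7 kcal/mol and leaves 0.0 kcal/mol: within the allowance. This step is one of the 52 steps counted.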